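`C[SiH:5](C)[O:1]/[CH:2]=[CH:4]\[C:7](c1cccc(F)c1)=[O:9]`

The bond to be made is O9-Si5 and the bond to be broken is O1-Si5, in the reaction `C[SiH:5](C)[O:1]/[CH:2]=[CH:4]\[C:7](c1cccc(F)c1)=[O:9]>>C[SiH:5](C)[O:9]/[C:7](c1cccc(F)c1)=[CH:4]\[CH:2]=[O:1]`. As drawn, from left to right, this step is a 1,5-shift of a silyl group between the two oxygens of a silyl enol ether of a 1,3-dicarbonyl compound. In the reactant, an open chain of five heavy atoms links the two oxygens: O1, C2, C4, C7 and O9. O1 is bonded to Si5 and to C2, and a double bond joins C2 to C4. C4 is bonded to C7, and C7 carries O9 as a ketone carbonyl. As drawn, O1 and C7 stand on the same side of the C2-C4 double bond. C2 and C4 each bear one hydrogen. C7 also bears a phenyl ring with fluorine at the meta position, and this ring stays on C7 in the product. Si5 carries two methyl groups and one hydrogen besides O1, and these three stay on it in the product. Silicon has four bonds on both sides of the reaction, and neither species carries a formal charge. Reactant and product are isomers. Four bonds of the chain change as well: C7-C4 rises to a double bond, C2-O1 rises to a double bond, O9-C7 drops to a single bond and C4-C2 drops to a single bond. The product therefore has silicon on O9 and an aldehyde carbonyl at C2, which keeps its hydrogen. As drawn, O9 and C2 stand on the same side of the new C7-C4 double bond. Electronic energies in the gas phase, barriers from the reactant at its lowest located minimum; both levels on geometries from B3LYP-D3(BJ)/def2-SVP. -0.8 kcal/mol: by so much this step's barrier moves from B3LYP/def2-SVP, 8.4 kcal/mol, to B3LYP-D3(BJ)/def2-SVP, 7.6 kcal/mol. The 100 steps of its class computed alike show -0.3 kcal/mol in the median for that change, eight of ten between -0.9 kcal/mol and +0.4 kcal/mol: this step lies inside that span. A small median move, -0.3 kcal/mol: what counts on a next step of this class computed alike is the allowance, 0.7 kcal/mol around the barrier at B3LYP/def2-SVP with the median added: it held in eight of ten or more of these steps. For this step the sum is 8.1 kcal/mol and the barrier at B3LYP-D3(BJ)/def2-SVP 7.6 kcal/mol: 0.5 kcal/mol apart, within the allowance; taken as it is, the barrier at B3LYP/def2-SVP misses that at B3LYP-D3(BJ)/def2-SVP by 0.8 kcal/mol; this step is itself among the 100 steps counted.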